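The bonds that have to be made, and those that only change their order, are read from the atom labels in `[cH:3]1[cH:5][n:6][n:1][cH:9][n:4]1.CN(C)[CH:2]=[CH2:10]>>CN(C)[C@@H:2]1[C@H:5]2[CH:3]=[N:4][C@H:9]([N:1]=[N:6]2)[CH2:10]1`. As drawn, from left to right, this step is a Diels-Alder reaction of an azine with an alkene. The azine, `[cH:3]1[cH:5][n:6][n:1][cH:9][n:4]1`, is a triazine: a six-membered ring that runs C3, C5, N6, N1, C9, N4 and back to C3, with three ring nitrogens and three ring carbons, each carbon bearing one hydrogen. N6 and N1 are neighbours, while N4 stands alone between C3 and C9. C5 and C9 are separated by two ring atoms on either side: N6 and N1 on one path, C3 and N4 on the other. The alkene, `[CH2:10]=[CH:2]N(C)C`, is an enamine with two alkene carbons: C2 bears a dimethylamino group and one hydrogen, and C10 is a methylene end with two hydrogens. The dimethylamino nitrogen carries two methyl groups, and its bonds stay as drawn. Two bonds form: C5-C2 and C9-C10. C2, the carbon with the amino group, bonds to C5, the ring carbon between C3 and N6; C10 bonds to C9, the ring carbon between N1 and N4. All six bonds of the ring remain as bonds between the same atoms. C5-N6, N1-C9, C3-C5 and C9-N4 each drop to a single bond. N6-N1 and C3-N4 each rise to a double bond. C2-C10 drops to a single bond. The product, `CN(C)[C@H:2]1[CH2:10][C@@H:9]2[N:4]=[CH:3][C@H:5]1[N:6]=[N:1]2`, is bicyclic, with C5 and C9 as bridgeheads, each bearing one hydrogen, spanned by three two-atom bridges: an imine bridge of C3 and N4, an azo bridge of N6 and N1, and a saturated bridge of C2 and C10, with the dimethylamino group on C2. Counted from the separated molecules: electronic energies, gas phase, geometries from B3LYP-D3(BJ)/def2-SVP throughout. This step's barrier reads 10.1 kcal/mol at B3LYP-D3(BJ)/def2-SVP and 15.7 kcal/mol at ωB97M-V/def2-TZVP, a move by +5.6 kcal/mol. In its class, 221 steps computed alike, the same change comes to +4.2 kcal/mol in the median and to between +3.2 kcal/mol and +6.0 kcal/mol in eight of ten: this step lies inside that span. In eight of ten or more of these steps the class's median, added to the barrier at B3LYP-D3(BJ)/def2-SVP, gave the barrier at ωB97M-V/def2-TZVP to within 1.8 kcal/mol: on a next step of the class computed alike allow for that much. Held against this step: the sum, 14.3 kcal/mol, lies 1.4 kcal/mol from the barrier at ωB97M-V/def2-TZVP, 15.7 kcal/mol: inside the allowance.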